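`FC(F)(F)[N+:1]([BH3-:4])=[CH2:3]>>FC(F)(F)[N:1]([BH2:4])[CH3:3]` and `COc1ccc([N+:1]([BH3-:4])=[CH2:3])cc1>>COc1ccc([N:1]([BH2:4])[CH3:3])cc1`.

The two reactions shown share their class: either one, taken from left to right as drawn, is a hydride shift from boron to carbon in the Lewis adduct of a borane and an imine.

One change separates the two: the group on N1, a trifluoromethyl group in the trifluoromethyl member and a 4-methoxyphenyl group in the 4-methoxyphenyl member. Now the two ends, for both members at once. Left-hand side: the adduct. N1 carries a positive formal charge and is double-bonded to C3, a methylene carbon. B4 carries a negative formal charge, sits on N1 and holds three hydrogens, H4 among them. Right-hand side: an uncharged molecule. B4 holds two hydrogens, and C3 is now a methyl carbon. Bond changes, to keep straight: H4-C3 is the new bond, B4-H4 is lost, and C3-N1 drops to a single bond.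

Where the changed group sits, on both sides: directly on N1, an atom whose bonds change, and so next to neither B4 nor C3 by more than that one atom. In the trifluoromethyl member, N1 is joined to a carbon bearing three fluorines. In the 4-methoxyphenyl member, it is joined to a ring of six carbons. That ring has its methoxy group on the carbon opposite the point of attachment.

Lower means more negative or less positive, and a lower member is named only where the two differ by more than 1.0 kcal/mol; neither the kind of energy nor the level changes: each number is an electronic reaction energy at B3LYP-D3(BJ)/def2-SVP; both reaction energies are defined alike: the difference between the reactant and the product, each at its lowest located minimum, with the left-hand side subtracted; the same structures, those optimised in the gas phase, are used in both media.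

The trifluoromethyl member has a reaction energy of -41.1 kcal/mol in the gas phase, the 4-methoxyphenyl member one of -30.4 kcal/mol; the difference comes to 10.7 kcal/mol, and the lower value belongs to the trifluoromethyl member.

The reaction energies in a conductor-like polarizable continuum model of toluene are -37.4 kcal/mol (the trifluoromethyl member) and -27.2 kcal/mol (the 4-methoxyphenyl member); the difference comes to 10.2 kcal/mol, and the lower value belongs to the trifluoromethyl member.

Run the 4-methoxyphenyl member's reaction forwards and the trifluoromethyl member's backwards, on paper: the energy of that exchange is the 4-methoxyphenyl member's reaction energy less the trifluoromethyl member's.

On going from the gas phase to the conductor-like model of toluene the reaction energy of the trifluoromethyl member shifts by +3.7 kcal/mol, the one of the 4-methoxyphenyl member by +3.2 kcal/mol; the difference was +10.7 kcal/mol and becomes +10.2 kcal/mol: a change of 0.5 kcal/mol.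

In this class, where 115 pairs of 80 reactions are counted, the median shift of a reaction energy is 3.0 kcal/mol in size, the median change of a difference 0.4 kcal/mol; eight in ten differences change by 0.6 kcal/mol or less; a lower member is named in the gas phase in 79 pairs; in the conductor-like model of toluene that member stays lower in 72, gives way in none, and the call is too close in 7; that count includes this pair.

For a pair of the class that was not counted, the difference in the gas phase serves as the estimate in the conductor-like model of toluene, to within 0.6 kcal/mol eight times out of ten; the lower member stays the lower in 72 of 79 pairs that can be ranked; single reaction energies are shifted at least twice as much, 3.0 kcal/mol against 0.4 kcal/mol in the median; the counts compare one setting with the other and give no verdict on the continuum model.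

Carried over unchanged, this pair's difference would be off by 0.5 kcal/mol, within the 0.6 kcal/mol allowed; and the trifluoromethyl member keeps the lower reaction energy from the gas phase to the conductor-like model of toluene.

How often such an estimate holds was counted on some computed cases of the class; for further cases it may hold less often.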